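Look at what the reacting atoms carry in the drawing: `C/[N:8]=[CH:5]/[O:1][C:6](=O)c1ccco1>>C[N:8]([CH:5]=[O:1])[C:6](=O)c1ccco1`. On the left, N8 bears a methyl group and a double bond to C5. C5 has one hydrogen and a single bond to O1. O1 is bonded to C6, and C6 is a carbonyl carbon that carries the furan ring. On the right, N8 holds three carbons: the methyl carbon, C5 and C6. What has to change? N8-C6 forms and O1-C6 breaks. In the same step, C5-O1 rises to a double bond and C5-N8 drops to a single bond. The step drawn here, read from left to right, is a Mumm rearrangement.

How high should the pass be? From the structures one would expect the lone pair on N8 to attack C6 while O1 leaves. The forecaster pictured the acyl group bridging N8 and O1, with C6 close to tetrahedral. It expected that bridge to make the step costly, but it also expected help from an activated carbonyl and a nucleophile already held in place. The forecaster reasoned that the furan ring should ease the charge on the furoyl oxygen. It expected the methyl group to make the nitrogen a slightly stronger nucleophile.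

And the far end? The forecaster judged the step downhill because a carbonyl bond should be stronger than an imine bond. It expected the two acyl groups competing for one nitrogen lone pair to temper that gain.

Now to the numbers. The level is ωB97M-V/def2-TZVP//B3LYP-D3(BJ)/def2-SVP in the gas phase and the energies are given in electronic energy, unless something else is named; a barrier is counted from the reactant at its lowest located minimum. The calculation finds a 23.1 kcal/mol barrier in electronic energy above the reactant at its lowest located minimum at ωB97M-V/def2-TZVP//B3LYP-D3(BJ)/def2-SVP in the gas phase. The blind forecast of 28.0 kcal/mol for the barrier in electronic energy above the reactant at its lowest located minimum at ωB97M-V/def2-TZVP//B3LYP-D3(BJ)/def2-SVP in the gas phase was 4.9 kcal/mol too high.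

Is that the only way to quote this saddle point? Start with the bare electronic energy and go step by step. Zero-point energy is the vibrational energy a molecule keeps even in its lowest state. With that term included, you have a 22.3 kcal/mol barrier in electronic energy with zero-point energy above the reactant at its lowest located minimum at ωB97M-V/def2-TZVP//B3LYP-D3(BJ)/def2-SVP in the gas phase. Enthalpy comes next, as a 22.0 kcal/mol barrier in enthalpy above the reactant at its lowest located minimum at ωB97M-V/def2-TZVP//B3LYP-D3(BJ)/def2-SVP in the gas phase. Then you reach a 23.0 kcal/mol barrier in free energy (harmonic, 1 atm) above the reactant at its lowest located minimum at ωB97M-V/def2-TZVP//B3LYP-D3(BJ)/def2-SVP in the gas phase. What about the low modes? Their treatment brings a 22.8 kcal/mol barrier in free energy (low modes after Grimme, 1 atm) above the reactant at its lowest located minimum at ωB97M-V/def2-TZVP//B3LYP-D3(BJ)/def2-SVP in the gas phase. And the standard state? The harmonic treatment brings a 23.0 kcal/mol barrier in free energy (harmonic, 1 M) above the reactant at its lowest located minimum at ωB97M-V/def2-TZVP//B3LYP-D3(BJ)/def2-SVP in the gas phase. The low-mode treatment brings a 22.8 kcal/mol barrier in free energy (low modes after Grimme, 1 M) above the reactant at its lowest located minimum at ωB97M-V/def2-TZVP//B3LYP-D3(BJ)/def2-SVP in the gas phase.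

From where do you count? Everything so far starts from the reactant at its lowest located minimum. The path itself has a starting point of its own, and from there you read a 22.9 kcal/mol barrier in electronic energy above the minimum at the reactant end of the path at ωB97M-V/def2-TZVP//B3LYP-D3(BJ)/def2-SVP in the gas phase.

Where does the step lead? The path ends with a -15.4 kcal/mol reaction energy in electronic energy between the minima at the two ends of the path at ωB97M-V/def2-TZVP//B3LYP-D3(BJ)/def2-SVP in the gas phase. You also meet a -17.5 kcal/mol reaction energy in electronic energy between the minima at the two ends of the path at B3LYP-D3(BJ)/def2-SVP in the gas phase. The final figure is a -19.0 kcal/mol reaction energy in electronic energy between the separate, relaxed molecules of the two sides at ωB97M-V/def2-TZVP//B3LYP-D3(BJ)/def2-SVP in the gas phase. The blind forecast of -12.0 kcal/mol for the reaction energy in electronic energy between the separate, relaxed molecules of the two sides at ωB97M-V/def2-TZVP//B3LYP-D3(BJ)/def2-SVP in the gas phase was 7.0 kcal/mol too high.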